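In `C[SiH:6](C)[CH2:3]/[CH:4]=[CH:8]/c1ccc(F)cc1>>C[SiH:6](C)[C@@H:8](c1ccc(F)cc1)[CH:4]=[CH2:3]`, Si6-C8 has to be made and Si6-C3 has to be broken: what are the two molecules, and what else changes between them?

The step drawn here, read from left to right, is a 1,3-silyl shift of an allylsilane.

On the left stands a molecule with an open-chain allylsilane unit. Si6 carries two methyl groups, one hydrogen and the methylene carbon C3. C3 is joined to C4, and C4 is double-bonded to C8, with the double bond drawn trans. C4 and C8 each carry one hydrogen, and C8 also bears a phenyl ring with fluorine para to the chain. On the right stands an isomer of that molecule. C8 now has four different partners: Si6, C4, the fluorophenyl ring and one hydrogen, and the drawing gives this centre a defined configuration. C4 and C3 form a vinyl group on C8, with C3 as its terminal methylene carbon. Along the chain, C4-C8 drops to a single bond and C3-C4 rises to a double bond. C3, C4 and C8 are the three carbons of the allyl unit, and silicon stands at one end of that unit on the left and at the other end on the right.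

Reaction energies are differences between the reactant and the product, each at its lowest located minimum; the geometries come from B3LYP-D3(BJ)/def2-SVP and stay the same at both levels; all energies are electronic energies in the gas phase. This step's reaction energy reads 8.3 kcal/mol at B3LYP/def2-SVP and 5.6 kcal/mol at B3LYP-D3(BJ)/def2-SVP; the shift is -2.7 kcal/mol. Within the class, over 227 counted steps, the median shift is -2.0 kcal/mol, with eight of ten between -2.8 kcal/mol and -0.7 kcal/mol; among those counted, this step lies inside that span. On a further step of the class, take 2.0 kcal/mol off its reaction energy at B3LYP/def2-SVP to estimate the one at B3LYP-D3(BJ)/def2-SVP, with a margin of 1.3 kcal/mol (how far the span above reaches from its median); that margin is on the change of level alone. For this step the rule yields 8.3 kcal/mol less 2.0 kcal/mol, that is 6.3 kcal/mol; the calculation at B3LYP-D3(BJ)/def2-SVP has 5.6 kcal/mol; the difference, 0.7 kcal/mol, is inside the margin.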